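The bonds to be made and broken are carried by the labels of this reaction: `C=C(C[CH:1]([OH:7])[CH3:2])[C:5](=O)[OH:9]>>C=C(C[CH:1]=[O:7])[C:5](=O)[CH3:2].[OH2:9]`. What is called its class here: steps of two public data sets, computed anew, whose bonds form, break and change in order between the same elements and in the same pattern as this one's. The single reactant is an open-chain hydroxy acid. Its carbon C1 is a secondary alcohol carbon: it bears one hydrogen, the hydroxyl oxygen O7 with its hydrogen H7, the methyl carbon C2 and a methylene group. That methylene group leads to an alkene carbon, which carries a terminal methylene group as its double-bond partner and also the carboxyl carbon C5. C5 bears a carbonyl oxygen and the hydroxyl oxygen O9, and the hydrogen on O9 carries no label and stays there. Two carbon atoms separate C1 from C5 along the chain. Two bonds form: C2-C5 and O9-H7. Three bonds break: C1-C2, O7-H7 and C5-O9. C1-O7 rises to a double bond. Two of the atoms change partner across the arrow: C2 is bonded to C1, then to C5, and H7 is bonded to O7, then to O9. At the saddle point the reacting atoms form a ring of six atoms: C1, O7, H7, O9, C5 and C2. Two molecules stand on the right of the arrow. One is water, new from O9, H7 and the hydrogen that O9 already bore. The other holds an aldehyde and a ketone in one chain: C1 is now the aldehyde carbon, and C5 is the ketone carbon with C2 as its methyl group. Counted from the minimum at the reactant end of the path: electronic energies, gas phase, geometries from B3LYP-D3(BJ)/def2-SVP throughout. At B3LYP/def2-SVP this step's barrier is 89.4 kcal/mol, at B3LYP-D3(BJ)/def2-SVP 87.8 kcal/mol: a move by -1.6 kcal/mol. Over 48 steps of the class, computed alike, that change has a median of -0.4 kcal/mol; its middle eight tenths run from -0.8 kcal/mol to +0.1 kcal/mol: this step lies under the lower end of that span. Between B3LYP/def2-SVP and B3LYP-D3(BJ)/def2-SVP the class's median move is small, -0.4 kcal/mol: on a next step of this class computed alike it is the allowance that counts: 0.5 kcal/mol around the barrier at B3LYP/def2-SVP with the median added, as in eight of ten or more of these steps. For this step the sum did not come within the allowance: 89.0 kcal/mol, 1.2 kcal/mol from its barrier at B3LYP-D3(BJ)/def2-SVP; taken as it is, the barrier at B3LYP/def2-SVP misses that at B3LYP-D3(BJ)/def2-SVP by 1.6 kcal/mol; this step is itself among the 48 steps counted.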